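The forecaster thought at once of a carbene insertion run backwards. The ether `CCCOCC`, written with labels as `CC[O:2][CH2:6][CH2:5]C`, has to come apart into two fragments, `[CH-:6]=[O+:2]CC` and `C[CH3:5]`. Reading the drawn structures, C6 is the carbon next to the oxygen O2, it carries H6, and it is joined to the methylene carbon C5. In this step C5-C6 breaks, C6-H6 breaks, and C5-H6 forms. The hydrogen moves from one carbon to its neighbour while these two carbons separate, so the three reacting atoms make a ring of three at the transition state. Ethane leaves, and C6 is left with only two neighbours, O2 and one hydrogen.

The forecaster reasoned that two bonds are given up while a single new bond is made. It thought that the oxygen lone pair would ease part of that cost, and that the fragments would still lie high above the ether. The forecaster assumed that the reverse insertion would need only a small push of its own. It would therefore put the barrier a short way above its estimate for the fragments.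

On the look of the transition state, the forecaster argued that a step so costly should have a late transition state, close in shape to the fragments. It expected C5-C6 to be stretched to the point of being largely gone. It expected the hydrogen to be more than midway across, so that C5-H6 should already be fairly short.

Now to what the calculation gives for the geometry. The ether starts with C5-C6 at 1.53 Å at the reactant end of the path and C6-H6 at 1.11 Å. At the saddle point the calculation gives lengths of 1.41 Å for C5-H6 and 1.22 Å for C6-H6 and 2.27 Å for C5-C6 at the transition state. As for where the hydrogen sits between its two carbons, C6-H6 at the transition state, 1.22 Å, is shorter than C5-H6, 1.41 Å. So the guess that the hydrogen would be more than midway across does not hold. In ethane the calculation puts C5-H6 at 1.10 Å at the product end of the path.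

Lengths are one way to judge the bonds, and bond orders are another. A word on definitions: the bond orders are of Wiberg's kind, in the IAO basis and the charges are IAO charges, at B3LYP-D3(BJ)/def2-SVP. The calculation finds a C5-H6 bond order of 0.32 at the transition state, a C6-H6 bond order of 0.62 and a C5-C6 bond order of 0.55. Turned into progress, on average the three forming and breaking bonds stand at 38% of their change in bond order. The link from C6 to the oxygen shows a C6-O2 bond order of 1.19. The charge on the carbon that becomes divalent goes from -0.02 e on C6 at the reactant end of the path to -0.19 e on C6 at the transition state. About the course of the reaction, the path has a single stage.

Then the energies. The convention is this: unless something else is named, an energy here is an electronic energy at ωB97M-V/def2-TZVP on geometries from B3LYP-D3(BJ)/def2-SVP in the gas phase, and a barrier is counted from the minimum at the reactant end of the path. For the climb the calculation gives a barrier of 86.0 kcal/mol in electronic energy above the minimum at the reactant end of the path at ωB97M-V/def2-TZVP//B3LYP-D3(BJ)/def2-SVP in the gas phase. For the fragments it gives a reaction energy of 63.5 kcal/mol in electronic energy between the minima at the two ends of the path at ωB97M-V/def2-TZVP//B3LYP-D3(BJ)/def2-SVP in the gas phase.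

That leaves the guesses, one at a time. On the height of the climb, the blind forecast of 75.0 kcal/mol for the barrier in electronic energy above the minimum at the reactant end of the path at ωB97M-V/def2-TZVP//B3LYP-D3(BJ)/def2-SVP in the gas phase came out 11.0 kcal/mol too low. On the new bond to hydrogen, the blind forecast of 1.35 Å for C5-H6 at the transition state came out 0.06 Å too short, which counts as a hit. On the parting carbons, the forecast of 2.15 Å for C5-C6 came out 0.12 Å too short, which counts as a hit. On the character of the saddle point, the blind forecast that the transition state would be late does not hold: this is an early transition state.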